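`C[CH2:1][OH:6].COC[C:5](COC)=[O:4]`

I start with what sits on the reacting atoms. C1 bears a methyl group, the hydroxyl oxygen O6 and the hydrogen H1. O6 bears H6. C5 bears O4 by a double bond, and a methoxymethyl arm stands on each side of it. The step as drawn is `C[CH2:1][OH:6].COC[C:5](COC)=[O:4]>>C[CH:1]=[O:6].COC[CH:5](COC)[OH:4]`. The step drawn here, read from left to right, is an uncatalysed transfer of two hydrogens from an alcohol to a carbonyl group. I list the changes. H1-C5 and H6-O4 form. H1-C1 and O6-H6 break. C1-O6 rises to a double bond, and C5-O4 drops to a single bond. I fix that list and move on.

What would one expect from these structures alone? The forecaster reasoned, mistakenly, that the ketone would have nothing to activate it beyond its own carbonyl polarity; in fact its two methoxy groups activate it inductively. It thought that a neutral transfer of this kind would demand a large electronic reorganisation with no charge stabilisation. It expected a costly step. The forecaster judged that one alcohol and one carbonyl compound would merely be traded for another. The transition state should then sit near the middle of the path. The forecaster expected H1-C1 to weaken ahead of the building of H1-C5, since the hydrogen would have to leave a saturated carbon first. It expected the light H6 to cross ahead of H1. That staggering should give the path two stages.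

Now I follow H1 and H6 along the path. Two conventions first: unless something else is named, an energy here is an electronic energy at B3LYP-D3(BJ)/def2-SVP in the gas phase and a barrier is counted from the complex of the two partners. Bond orders are Wiberg bond orders in the IAO basis.

Where does the transition state lie? 50% of the stretch of the path in which the bonds change lies before the transition state. I watch H1 between C1 and C5, and H6 between O6 and O4: once 50% of the stretch of the path in which the bonds change lies behind, the electronic energy at B3LYP-D3(BJ)/def2-SVP in the gas phase has come to 27.9 kcal/mol above the complex of the two partners; H1-C5 measures 1.33 Å (bond order 0.46), H6-O4 measures 1.21 Å (0.42), H1-C1 measures 1.34 Å (0.46), O6-H6 measures 1.18 Å (0.45).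

I note the height of that saddle point with the second functional: the calculation places it at a barrier of 32.9 kcal/mol above the complex of the two partners, in electronic energy at ωB97M-V/def2-TZVP//B3LYP-D3(BJ)/def2-SVP in the gas phase. The path's own energies give a barrier of 27.9 kcal/mol above the complex of the two partners, in electronic energy at B3LYP-D3(BJ)/def2-SVP in the gas phase. The blind forecast of 42.0 kcal/mol for the barrier in electronic energy above the complex of the two partners at B3LYP-D3(BJ)/def2-SVP in the gas phase turned out 14.1 kcal/mol too high. Now the place of the saddle point: the blind forecast that the transition state would be central holds: at the transition state the four forming and breaking bonds stand, on average, at 50% of their change in bond order; under 40% counts as early and over 60% as late, so it is central; the per cent of the stretch measures something else, the place on the way.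

Do the four bonds change one after the other? At the transition state, H1-C5, H6-O4, H1-C1 and O6-H6 are about equally far along. Then I take H1 on its own: H1-C1 is half changed at 49% of the stretch of the path in which the bonds change, and H1-C5 is half changed at 50% of that stretch. The blind forecast that H1-C1 would change before H1-C5 along the path stays open: the calculation does not settle it. As for the shape of the path, the forecast that the path would run in two stages does not hold: along the path the bonds change in one stage.

My next stop is H1-C1 and O6-H6, with H1-C5 and H6-O4 beside them: once 97% of the stretch of the path in which the bonds change lies behind, the electronic energy at B3LYP-D3(BJ)/def2-SVP in the gas phase has come to 11.3 kcal/mol above the complex of the two partners; H1-C5 measures 1.11 Å (bond order 0.85), H6-O4 measures 0.98 Å (0.77), H1-C1 measures 1.78 Å (0.07), O6-H6 measures 1.68 Å (0.10). The path goes on beyond the point at 97% of that stretch: the energy there is still 12.7 kcal/mol above the minimum at the product end of the path. For the whole step I write down a -1.4 kcal/mol reaction energy between the minima at the two ends of the path, in electronic energy at B3LYP-D3(BJ)/def2-SVP in the gas phase.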